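`C[C:8]([CH:5]=[CH2:3])=[CH2:1].C[CH:7]=[S:4]`

Exam question: which bonds change in this step, and what correction separates the two reaction energies that belong to it? The ring of atoms in which the bonds change runs C1, C8, C5, C3, S4, C7 and closes on the right of `C[C:8]([CH:5]=[CH2:3])=[CH2:1].C[CH:7]=[S:4]>>C[C:8]1=[CH:5][CH2:3][S:4][C@@H:7](C)[CH2:1]1`. The step drawn here, read from left to right, is a hetero-Diels-Alder reaction of a diene with a thiocarbonyl compound. On the left stand two molecules: the diene `[CH2:3]=[CH:5][C:8](=[CH2:1])C`, with double bonds C1-C8 and C5-C3 joined through the single bond C8-C5, and the thiocarbonyl compound `C[CH:7]=[S:4]`, with its double bond C7-S4. On the right stands one molecule, `C[C:8]1=[CH:5][CH2:3][S:4][C@@H:7](C)[CH2:1]1`, a six-membered ring with sulfur as its one heteroatom. Two bonds are new there: C1-C7 and C3-S4. C1-C8 drops to a single bond, C5-C3 drops to a single bond, C7-S4 drops to a single bond, and C8-C5 rises to a double bond. C1 and C3 are methylene ends of the diene. A methyl group sits on C8, and C7 bears a methyl group and a hydrogen. The product is drawn with one configuration at C7. Throughout this class two molecules become one; the geometries, the harmonic frequencies and the energies all come from one level, B3LYP-D3(BJ)/def2-SVP in the gas phase; a reaction energy here is the product side's energy less the reactant side's, taken between the separate, relaxed molecules of the two sides. In electronic energy the reaction energy is -41.8 kcal/mol, with zero-point energy -37.2 kcal/mol: this step's correction comes to +4.6 kcal/mol. Every vibration keeps some energy even at absolute zero, its zero-point energy, and the correction is the change of that energy; one molecule made from two has more vibrations than the two had together. Whatever the class, over 30,156 computed steps in which two molecules become one, the largest with 28 non-hydrogen atoms, the corrections have their median at +4.5 kcal/mol; +3.4 kcal/mol to +5.6 kcal/mol holds four in five; for a similar step of a class not counted here the rule by the count of molecules says: add 4.5 kcal/mol to its electronic reaction energy; margin 1.1 kcal/mol. That count is mostly of cycloadditions, though, and a whole class of any kind can lie outside its margin. Narrowed to this class (160 counted steps) the median correction is +3.9 kcal/mol and four in five fall between +3.1 kcal/mol and +4.7 kcal/mol; the step told here stands inside that range. For a further step of the class: add 3.9 kcal/mol to its electronic reaction energy to obtain the one with zero-point energy; margin 0.8 kcal/mol, that range's farthest reach from its median, which covers at least four in five of the counted steps; it is the correction's spread that the margin measures: how accurate the reaction energy is at this level is another matter. On this step, by the count of molecules alone, -41.8 kcal/mol plus 4.5 kcal/mol gives -37.3 kcal/mol, which lies 0.1 kcal/mol from the computed -37.2 kcal/mol: inside the count's margin of 1.1 kcal/mol. The class's rule on this step: -41.8 kcal/mol plus 3.9 kcal/mol gives -37.9 kcal/mol, which lies 0.7 kcal/mol from the computed -37.2 kcal/mol, inside the class's margin of 0.8 kcal/mol; the nearer estimate is the one by the count of molecules.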